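`C[C:8](=O)[OH:9].N[CH:7]=[CH2:2]`

Note to self, start from the ring: at the saddle point the bonds change in a ring of four reacting atoms, C8, C7, C2 and O9, and the reaction as drawn is `C[C:8](=O)[OH:9].N[CH:7]=[CH2:2]>>C[C:8](=O)[C@H:7](N)[CH2:2][OH:9]`. The steps classed with this one are steps that start from two molecules, taken from a public data set and computed anew; they share one pattern of bonds with it: a carbon-carbon bond forms, a carbon-oxygen bond forms, a carbon-oxygen bond breaks and a carbon-carbon double bond becomes a single bond. The sorting looks at the changing bonds and at which of them share an atom, at nothing beyond in the molecules; the members hold up to 10 non-hydrogen atoms. Now this particular step. The first molecule is acetic acid. Its carboxyl carbon C8 bears a methyl group, a doubly bonded oxygen and the hydroxyl oxygen O9. The second molecule is vinylamine, a two-carbon alkene with the double bond C7-C2. C7 bears the amino group and one hydrogen, and C2 is the methylene end, with two hydrogens. Neither molecule has a ring as drawn. Reading the two sides against each other: C8-O9 breaks, which splits the acid into an acetyl part and a hydroxyl part. The acetyl part attaches through C8 to the amino-bearing carbon, where the new bond C8-C7 forms. The hydroxyl part attaches through O9 to the methylene end, where the new bond O9-C2 forms. C7-C2 drops to a single bond. The product is an open-chain hydroxy amino ketone. C8 is now a ketone carbon, with C7 in the place of O9. C7 is now a stereocentre, drawn as one configuration, bearing C8, C2, the amino group and its hydrogen. C2 now bears the hydroxyl group. The two barriers are taken from the separated molecules; one level serves throughout, B3LYP-D3(BJ)/def2-SVP, for geometries and harmonic frequencies too; free energies are for ideal gases at 1 atm each, 298.15 K; in this class two molecules meet at the saddle point. A free energy of activation holds more than the electronic barrier: the changes in zero-point energy and thermal enthalpy, and the entropy change times minus the temperature. This step's barrier is 63.8 kcal/mol in electronic energy and 76.5 kcal/mol in free energy: a correction of +12.7 kcal/mol. The entropy term alone comes to +13.2 kcal/mol: at the saddle point two molecules move as one unit, and free motion has turned into vibration. Four in five of 170 counted steps of the class show a correction from +9.8 kcal/mol to +14.2 kcal/mol, median +12.6 kcal/mol; this step's correction lies inside that range. With 12.6 kcal/mol added, the electronic barrier met the barrier in free energy within 2.8 kcal/mol in at least four of five counted steps; the same serves for a further step of the class. Here: 63.8 kcal/mol plus 12.6 kcal/mol makes 76.4 kcal/mol, against 76.5 kcal/mol computed: 0.1 kcal/mol apart, inside the margin.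

How often such an estimate holds was counted on some computed cases of the class; for further cases it may hold less often.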